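Which bonds change, and between which atoms, in the step `CC(C)(C)C[C:8]#[CH:6].C[S:1][OH:9]>>CC(C)(C)C/[CH:8]=[CH:6]/[S@:1](C)=[O:9]`, and what barrier does that step have?

C8-H9 and C6-S1 have to be made, and O9-H9 has to be broken. As drawn, from left to right, this step is a syn addition of a sulfenic acid to an alkyne over five centres, giving the vinyl sulfoxide.

The alkyne `[CH:6]#[C:8]CC(C)(C)C` is terminal: C6 is the end carbon and bears its own hydrogen, while C8 bears a methylene group that carries a tert-butyl group. The sulfenic acid `C[S:1][OH:9]` has a divalent sulfur, S1, bonded to a methyl group and to O9, and O9 bears H9. O9 gives up H9 to C8, and S1 bonds to C6. The product `C[S@:1](=[O:9])/[CH:6]=[CH:8]/CC(C)(C)C` has C8-C6 as a double bond in place of the triple bond, with S1 on C6 and the former H9 on C8, drawn cis to each other across it; O9, now free of hydrogen, is drawn doubly bonded to S1, which is a stereocentre.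

Measured from the separated molecules, the two barriers share one level, B3LYP-D3(BJ)/def2-SVP in the gas phase, which also gave geometries and harmonic frequencies; in this class two molecules meet at the saddle point. A barrier with zero-point energy is the electronic barrier plus the change in the energy that vibrations retain at absolute zero. -1.5 kcal/mol: that is the correction of this step, whose barrier is 10.8 kcal/mol in electronic energy and 9.3 kcal/mol with zero-point energy. 338 of this class's steps give a median correction of -1.3 kcal/mol; their middle four fifths span -1.6 kcal/mol to -0.7 kcal/mol; the step told here lies inside that range. Take 1.3 kcal/mol off a further step's electronic barrier to estimate its barrier with zero-point energy; of the class's counted steps at least four in five lay within the margin, 0.6 kcal/mol. What the median correction gives here, 9.5 kcal/mol, misses the computed 9.3 kcal/mol by 0.2 kcal/mol: inside the margin.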